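A: Start from the reactant `C=[CH:5][N:3]1C[C:1](C)=[CH:6][O:2]1`. N3 sits in a five-membered ring, bonded to O2, to a ring methylene and, outside the ring, to the vinyl carbon C5. C1 carries a methyl group and is drawn with a double bond to C6, which in turn is bonded to O2.

B: And the product `C=[CH:5][C@:1]1(C)C[N-:3][O+:2]=[CH:6]1`?

A: There the vinyl group stands on C1, which has become a quaternary stereocentre. N3 is drawn with a negative formal charge and O2 with a positive one. Written out, the step is `C=[CH:5][N:3]1C[C:1](C)=[CH:6][O:2]1>>C=[CH:5][C@:1]1(C)C[N-:3][O+:2]=[CH:6]1`.

B: Then which bonds must change?

A: C1-C5 forms and N3-C5 breaks. C1-C6 drops to a single bond, and C6-O2 rises to a double bond. At the saddle point the reacting atoms C1, C5 and N3, together with the ring methylene, form a ring of four atoms.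

B: Where were the geometries found?

A: The saddle point and the minima on both sides were optimised at B3LYP-D3(BJ)/def2-SVP. The other two levels are single points on those geometries.

B: Then the open questions. How high is the barrier, and what happens to it when the level changes?

A: The convention comes before any energy: what follows is electronic energy at B3LYP-D3(BJ)/def2-SVP in the gas phase wherever nothing else is named, with each barrier counted from the minimum at the reactant end of the path.

B: Take the shifts one level after the other. What does the step to the Minnesota level do?

A: The calculation gives this result: in electronic energy in the gas phase, the change from B3LYP-D3(BJ)/def2-SVP to M06-2X/def2-TZVP//B3LYP-D3(BJ)/def2-SVP raises the barrier, counted from the minimum at the reactant end of the path, by 1.2 kcal/mol.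

B: And the range-separated level?

A: There, in electronic energy in the gas phase, the change from B3LYP-D3(BJ)/def2-SVP to ωB97M-V/def2-TZVP//B3LYP-D3(BJ)/def2-SVP moves the barrier, counted from the minimum at the reactant end of the path, by 0.8 kcal/mol, which counts as about the same.

B: Now the barriers themselves, in the same order of levels.

A: According to the calculations, the barrier in electronic energy above the minimum at the reactant end of the path in the gas phase, always with the saddle point and the minima on both sides as optimised at B3LYP-D3(BJ)/def2-SVP, comes to 71.1 kcal/mol at B3LYP-D3(BJ)/def2-SVP, 72.2 kcal/mol at M06-2X/def2-TZVP and 70.3 kcal/mol at ωB97M-V/def2-TZVP.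

B: What about the reaction energy at the geometry's own level?

A: The calculation gives a reaction energy in electronic energy between the minima at the two ends of the path at B3LYP-D3(BJ)/def2-SVP in the gas phase that comes to 35.5 kcal/mol.

B: And at the two single-point levels?

A: For the one the calculation gives a reaction energy in electronic energy between the minima at the two ends of the path at M06-2X/def2-TZVP//B3LYP-D3(BJ)/def2-SVP in the gas phase that comes to 38.5 kcal/mol.

B: The other?

A: For that one it gives a reaction energy in electronic energy between the minima at the two ends of the path at ωB97M-V/def2-TZVP//B3LYP-D3(BJ)/def2-SVP in the gas phase that comes to 36.9 kcal/mol.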